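The bonds to be broken in `C[C:1]1(C)[CH2:5][C:9](=O)[CH2:6]1>>C[C:1](C)=[CH2:5].O=[C:9]=[CH2:6]` are C1-C6 and C5-C9, and the bonds to be made double are C1-C5 and C6-C9. The class of this step gathers steps that start from one molecule, drawn from two public data sets and recomputed alike, in each of which, as here, two carbon-carbon bonds break and two carbon-carbon single bonds become double bonds. The sorting looks at the changing bonds and at which of them share an atom, at nothing beyond in the molecule; the members hold up to 10 non-hydrogen atoms. The reactant is a cyclobutanone, a ketone whose four-membered carbon ring runs from C1 through C5, C9 and C6 and back to C1. C9 is the carbonyl carbon and bears the molecule's one oxygen atom through a double bond. C1 carries two methyl groups and no hydrogen, and it has no bond to C9. C5 and C6 are methylene carbons with two hydrogens each, and each of them is bonded to both C1 and C9. The two bonds that break share no atom, and each of the four ring atoms loses one ring neighbour. The ring is gone in the products, which are two separate molecules. Isobutene holds the new double bond C1-C5, with the two methyl groups on C1 and a methylene end at C5. Ketene holds the new double bond C6-C9, with a methylene end at C6 and with C9 doubly bonded to both C6 and the oxygen. Gas phase, electronic energies, barriers from the minimum at the reactant end of the path; the geometries come from B3LYP-D3(BJ)/def2-SVP. This step's barrier is 44.4 kcal/mol at B3LYP/def2-SVP and 43.9 kcal/mol at B3LYP-D3(BJ)/def2-SVP: it moves by -0.5 kcal/mol. Among the 67 steps of its class computed alike the median move is -0.5 kcal/mol; between -1.0 kcal/mol and -0.1 kcal/mol lie eight of ten: this step lies inside that span. The class's median move is small, -0.5 kcal/mol, so it is the allowance that counts; the barrier at B3LYP-D3(BJ)/def2-SVP of a next step computed alike is estimated by its barrier at B3LYP/def2-SVP with the class's median added, give or take 0.5 kcal/mol: it held in eight of ten or more of these steps. Two distances for this step: 0.5 kcal/mol between its barriers at B3LYP/def2-SVP and at B3LYP-D3(BJ)/def2-SVP as they stand, 0.0 kcal/mol once the median is added (43.9 kcal/mol): the latter is within the allowance. This step is itself among the 67 steps counted.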